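What could the forecaster see? It had the structures, the bonds that change, the level and the medium, and it had no number from the calculation. With labels on the reacting atoms, the step is `O1COc2[c:2]1[cH:5][c:7](-c1coc3c(c(c(CC=C(C)C)cc3c1=O)O)CC=C(C)C)cc2.[CH3:1]>>c1c2c(occ([C:7]3=CC=C4[C:2]([C@H:5]3[CH3:1])OCO4)c2=O)c(CC=C(C)C)c(c1CC=C(C)C)O`.

In kind, the step is an attack of a small carbon radical at a carbon of a six-membered aromatic ring.

Which atoms take part? The methyl carbon C1 bonds to C5, a ring carbon that bears one hydrogen. C5 lies between C2, which carries a ring oxygen, and C7, which carries the fused ring system with the carbonyl group. One bond forms, C5-C1, and none breaks. In the product C5 bears the hydrogen and the methyl group, C2-C5 and C7-C5 are drawn as single bonds, and the unpaired electron is drawn on C2.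

What barrier might one estimate from this? The forecaster expected the main electronic cost to be the partial loss of aromatic stabilisation, offset by the strong new bond. It reasoned that the oxygen on C2 and the conjugation at C7 should stabilise the developing radical. A small cost should come from the twisted group next to C5. The forecaster argued that joining two separated species into one should add a free-energy cost through lost translational and rotational entropy. The forecaster reasoned that this cost should come on top of the electronic barrier.

And the forming bond? The forecaster reasoned that the transition state should be early and reactant-like. The forecaster expected the C5-C1 bond to be long at that point.

How high is the barrier? Counting starts at the isolated molecules, with gas-phase free energy (298 K, 1 atm, low modes after Grimme). Both geometries and energies were obtained with the neural network potential OrbMol v2. The computation gives a 19.5 kcal/mol barrier. The blind forecast of 16.0 kcal/mol for the barrier lay 3.5 kcal/mol too low. The path was followed from one initial conformer.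

What separates the two sides of the step? For the whole step the calculation shows a -2.8 kcal/mol reaction energy, between the isolated, relaxed molecules of both sides.

What happens to the ring bonds at C5? The substrate shows C2-C5 of length 1.37 Å at the start of the path and a C7-C5 distance of 1.41 Å at the path's start. Next come a C2-C5 distance of 1.39 Å in the transition structure and a C7-C5 distance of 1.43 Å at the saddle point. Then come a C2-C5 distance of 1.48 Å at the path's end and a C7-C5 distance of 1.52 Å at the path's product end.

How close are C5 and C1? The new bond has C5-C1 of length 1.54 Å at the end of the path. The computed saddle point has C5-C1 of length 2.18 Å in the transition state. The forecast of 2.30 Å for C5-C1 proved 0.12 Å too long. The potential approximates ωB97M-V/def2-TZVPD. To match DFT on like steps, the energy of the separated reactants was raised by four tenths of a kcal/mol.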